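`FC(F)(F)c1cccc([N:6]=[N+:8]=[N-:7])c1.C[C:2]#[C:9]Br`

On the nitrogen side of this reaction, N6 carries a phenyl ring, and that ring bears a trifluoromethyl group meta to N6, with one ring carbon between the two points of attachment. On the carbon side, C2 carries a methyl group and C9 carries a bromine atom, so the two ends of the triple bond differ in what they bear. N8 and N7 carry no substituent at all.

The first molecule, `[N-:7]=[N+:8]=[N:6]c1cccc(C(F)(F)F)c1`, is an aryl azide: a chain of three nitrogen atoms, N6, N8 and N7, attached to the phenyl ring through N6, with a formal positive charge on the central N8 and a formal negative charge on the terminal N7. The second molecule, `C[C:2]#[C:9]Br`, has three carbon atoms, with the methyl group on one end of the triple bond between C2 and C9 and the bromine atom on the other.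

The reaction as drawn, with its atoms labelled, is `FC(F)(F)c1cccc([N:6]=[N+:8]=[N-:7])c1.C[C:2]#[C:9]Br>>C[c:2]1[n:6](-c2cccc(C(F)(F)F)c2)[n:8][n:7][c:9]1Br`. Two new bonds join the molecules: N6-C2 forms between the aryl-bearing nitrogen and the methyl-bearing carbon, and N7-C9 forms between the terminal nitrogen and the bromine-bearing carbon. No bond breaks in the drawing, and every atom of both molecules stands in the product.

That product, `C[c:2]1[c:9](Br)[n:7][n:8][n:6]1-c1cccc(C(F)(F)F)c1`, is a triazole, a five-membered ring of three nitrogen atoms and two carbon atoms. Its ring runs N6, N8, N7, C9, C2 and back to N6. Each group stays on its atom: the substituted phenyl ring stands on N6, the methyl group on the neighbouring C2, and the bromine atom on C9, which is bonded to N7. The trifluoromethyl group remains on the phenyl ring, meta to N6. These structures fix connectivity alone.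

As drawn, this reaction is a 1,3-dipolar cycloaddition of an azide to an alkyne; a card of that class is counted over 56 such reactions that we have computed ourselves, each with a path that joins its two ends; all of them pair an azide with an internal alkyne or ethyne. A barrier counts from the separated molecules; all energies are electronic, at ωB97M-V/def2-TZVP//B3LYP-D3(BJ)/def2-SVP in the gas phase. The card's barriers have a median of 20.0 kcal/mol; eight of ten lie between 15.1 kcal/mol and 21.6 kcal/mol. Tried on its own members, each left out in turn, the median of the others misses the calculated barrier by 2.0 kcal/mol on the mean; 75% of these estimates lie within two kcal/mol. Left out in its turn, this reaction is given 19.9 kcal/mol. The calculation gives a barrier of 21.2 kcal/mol. Among the card's barriers this one lies inside the span that holds eight of ten. The estimate missed by 1.3 kcal/mol, too low; that is smaller than the card's mean error of 2.0 kcal/mol. At the saddle point, N6-C2: between 2.15 Å and 2.30 Å in eight of ten of the card's reactions, 2.23 Å by the card's estimate, 2.30 Å in the calculation; N7-C9: between 2.12 Å and 2.25 Å in eight of ten of the card's reactions, 2.16 Å by the card's estimate, 2.14 Å in the calculation. As judged by how far its bonds have changed, the saddle point is early.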